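The forecaster thought first of a weakly bound, highly reactive dipole on seeing the two structures. The step as drawn is `c1ccc([C:1]#[N+:7][S-:2])cc1.C[C:4]1=[CH:5]C1>>C[C@:4]12C[C@H:5]1[S:2][N:7]=[C:1]2c1ccccc1`. As drawn, from left to right, this step is a 1,3-dipolar cycloaddition of a nitrile sulfide to an alkene. Partner A is `[S-:2][N+:7]#[C:1]c1ccccc1`, which bears C1, S2 and N7, and partner B is `C[C:4]1=[CH:5]C1`, which bears C4 and C5. In partner A, C1 carries the phenyl group and is triple-bonded to N7, and N7 carries S2. Partner B is a three-membered ring whose double bond joins C4, which carries the methyl group, to C5, which carries a hydrogen. Two bonds form, C1-C4 and S2-C5. C1-N7 drops to a double bond and C4-C5 drops to a single bond. The product is a five-membered ring fused to a three-membered ring. The new ring runs through S2, N7, C1, C4 and C5, with the phenyl group still on C1 and the methyl group still on C4.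

The forecaster reasoned that saturating a double bond held in so small a ring would release a great deal of energy. It reasoned that the dipole would be very reactive as well. From these two points it concluded that the transition state would be early, with the dipole still nearly straight and the alkene carbons only slightly bent. The forecaster assumed that bonds to sulfur were longer by nature, so S2-C5 should stay longer than C1-C4 at the transition state. The electronic barrier should be small. Bringing two molecules into one ordered arrangement should add an entropic penalty on top of it, and the forecaster judged the free-energy barrier from those two items.

In the calculation the saddle point has a single imaginary frequency of 357i cm-1, and the path runs in one stage. The optimised structure has a C1-C4 distance of 2.39 Å at the transition state; the forecast of 2.30 Å for C1-C4 turned out 0.09 Å too short, which counts as a hit. The other new bond comes in at an S2-C5 distance of 2.75 Å, and the forecast of 2.50 Å for S2-C5 turned out 0.25 Å too short. For scale, the finished ring has a C1-C4 distance of 1.51 Å at the product end of the path and an S2-C5 distance of 1.81 Å.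

How far have the bonds come by this point? The bond orders are of Wiberg's kind, in the IAO basis and the charges are IAO charges, at B3LYP-D3(BJ)/def2-SVP. The saddle point carries a bond order of 0.19 for C1-C4 at the transition state and a bond order of 0.21 for S2-C5. The old multiple bonds stand at a bond order of 2.18 for C1-N7 and a bond order of 1.65 for C4-C5. C1-C4 has covered 20% of the way to its product bond order, and S2-C5 has covered 21% of the way to its product bond order. On average the two forming bonds stand at 21% of their change in bond order. The blind forecast that the transition state would be early holds: the saddle point is early.

Some charge has moved between the partners by then: partner A has given up 0.05 e of charge at the transition state, and partner B has taken up 0.05 e of charge at the transition state. For the separated molecules, the gap from the HOMO of partner A to the LUMO of partner B at B3LYP-D3(BJ)/def2-SVP, 6.2 eV, is larger than the gap from the HOMO of partner B to the LUMO of partner A at B3LYP-D3(BJ)/def2-SVP, 4.6 eV.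

What does the climb cost? Energies are given in free energy (low modes after Grimme, 1 M) at B3LYP-D3(BJ)/def2-TZVP//B3LYP-D3(BJ)/def2-SVP in the gas phase and a barrier is counted from the separated molecules, unless something else is named. Bending the dipole takes 10.7 kcal/mol of electronic energy to distort partner A into its transition-state shape at B3LYP-D3(BJ)/def2-SVP in the gas phase. The ring partner needs 6.6 kcal/mol of electronic energy to distort partner B into its transition-state shape at B3LYP-D3(BJ)/def2-SVP in the gas phase. Once in place, the pair shows an electronic interaction energy of -14.2 kcal/mol between the two distorted partners at the transition state at B3LYP-D3(BJ)/def2-SVP in the gas phase. The electronic climb comes out as a barrier of 3.2 kcal/mol in electronic energy above the separated molecules at B3LYP-D3(BJ)/def2-SVP in the gas phase. Across the whole step the calculation gives a reaction energy of -47.7 kcal/mol in free energy (low modes after Grimme, 1 M) between the separate, relaxed molecules of the two sides at B3LYP-D3(BJ)/def2-TZVP//B3LYP-D3(BJ)/def2-SVP in the gas phase. The barrier in free energy (low modes after Grimme, 1 M) above the separated molecules in the gas phase, always with the saddle point and the minima on both sides as optimised at B3LYP-D3(BJ)/def2-SVP, comes to 14.7 kcal/mol at B3LYP-D3(BJ)/def2-SVP, 16.5 kcal/mol at PBE0-D3(BJ)/def2-TZVP, 18.4 kcal/mol at ωB97M-V/def2-TZVP, 17.8 kcal/mol at ωB97X-D/def2-SVP and 17.1 kcal/mol at B3LYP-D3(BJ)/def2-TZVP. The blind forecast of 16.0 kcal/mol for the barrier in free energy (low modes after Grimme, 1 M) above the separated molecules at B3LYP-D3(BJ)/def2-TZVP//B3LYP-D3(BJ)/def2-SVP in the gas phase turned out 1.1 kcal/mol too low, which counts as a hit. For steps of this kind the more reliable ωB97M-V/def2-TZVP puts the reaction energy about 11 kcal/mol lower than B3LYP-D3(BJ)/def2-TZVP does, which would make it about -59 kcal/mol in free energy for this step.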